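Bonds to make and break in `C[C:8](=[S:9])[O:2][c:3]1cccc(C=O)c1>>C[C:8]([S:9][c:3]1cccc(C=O)c1)=[O:2]`: C3-S9 forms and C3-O2 breaks. As drawn, from left to right, this step is a 1,3 shift of an aryl group from oxygen to sulfur in O-aryl thiono compounds. C8 keeps both O2 and S9 as drawn, and the methyl group on C8 and the formyl group on the ring carry through unchanged. In the drawn structures, O2-C8 rises to a double bond and C8-S9 drops to a single bond. So the aryl carbon C3 moves from one end of the oxygen-carbon-sulfur unit to the other.

How high is the saddle point between these two structures? And when I write the barrier in these notes, which number do I mean: which kind of energy, counted from which starting point?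

Baseline for everything below: here the level is ωB97M-V/def2-TZVP//B3LYP-D3(BJ)/def2-SVP in the gas phase, energies are told in electronic energy and a barrier is measured from the reactant at its lowest located minimum, save where something else is named. Bare electronic energy comes first, and the saddle point stands at a barrier of 43.0 kcal/mol at ωB97M-V/def2-TZVP//B3LYP-D3(BJ)/def2-SVP in the gas phase, in electronic energy, above the reactant at its lowest located minimum.

Now the ladder of energy kinds, one rung at a time. The first rung has a barrier of 41.3 kcal/mol at ωB97M-V/def2-TZVP//B3LYP-D3(BJ)/def2-SVP in the gas phase, in electronic energy with zero-point energy, above the reactant at its lowest located minimum. The next rung has a barrier of 41.3 kcal/mol at ωB97M-V/def2-TZVP//B3LYP-D3(BJ)/def2-SVP in the gas phase, in enthalpy, above the reactant at its lowest located minimum.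

The activation quantity that enters the rate constant is the gap between the saddle point and the reactant with all the thermal terms of both counted in. The first free-energy number is a barrier of 41.4 kcal/mol at ωB97M-V/def2-TZVP//B3LYP-D3(BJ)/def2-SVP in the gas phase, in free energy (harmonic, 1 atm), above the reactant at its lowest located minimum. The low-mode treatment brings a barrier of 41.4 kcal/mol at ωB97M-V/def2-TZVP//B3LYP-D3(BJ)/def2-SVP in the gas phase, in free energy (low modes after Grimme, 1 atm), above the reactant at its lowest located minimum. Changing the standard state brings a barrier of 41.4 kcal/mol at ωB97M-V/def2-TZVP//B3LYP-D3(BJ)/def2-SVP in the gas phase, in free energy (low modes after Grimme, 1 M), above the reactant at its lowest located minimum. For the same swap at the geometry level, the barrier, counted from the reactant at its lowest located minimum, falls by 1.6 kcal/mol when free energy (low modes after Grimme, 1 M) takes the place of electronic energy at B3LYP-D3(BJ)/def2-SVP in the gas phase.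

Where does the count start? This is one molecule turning into one molecule, so there is no complex of two partners to count from. The minimum at the reactant end of the path is a starting point of its own. Counted from there, the calculation has a barrier of 43.0 kcal/mol at ωB97M-V/def2-TZVP//B3LYP-D3(BJ)/def2-SVP in the gas phase, in electronic energy, above the minimum at the reactant end of the path.

Where does the step lead? The step shows a reaction energy of -11.0 kcal/mol at B3LYP-D3(BJ)/def2-SVP in the gas phase, in electronic energy, between the minima at the two ends of the path. The calculation finds a reaction energy of -12.0 kcal/mol at ωB97M-V/def2-TZVP//B3LYP-D3(BJ)/def2-SVP in the gas phase, in electronic energy, between the minima at the two ends of the path.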